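Notes to self: sulfur dioxide leaving a six-membered ring, two rival paths.

Start from the drawing: `C[C:5]1=[C:9](C(F)F)[CH2:6][O:4][S@@:2](=O)[CH2:8]1`. Walk round the ring: C5, C9, C6, O4, S2, C8 and back to C5, six atoms in all. C5 and C9 are the two alkene carbons. C5 carries a methyl group and C9 carries a difluoromethyl group. Each of these substituted carbons has a methylene neighbour in the ring: C8 next to C5, C6 next to C9. C6 is bonded to the ring oxygen O4 and C8 is bonded to the sulfur S2. S2 also holds a second oxygen outside the ring, and it is drawn as a stereocentre. So the two substituents sit right next to the carbons that lose their bonds to the heteroatoms, but on neither of those carbons.

The reaction as drawn is `C[C:5]1=[C:9](C(F)F)[CH2:6][O:4][S@@:2](=O)[CH2:8]1>>C[C:5]([C:9](C(F)F)=[CH2:6])=[CH2:8].O=[S:2]=[O:4]`. C8-S2 breaks and C6-O4 breaks. C8-C5 rises to a double bond, C9-C6 rises to a double bond, C5-C9 drops to a single bond, and O4-S2 rises to a double bond. Count the atoms: the sulfur keeps both oxygens, so the fragment that leaves is `O=S=O`. The four ring carbons stay linked in the order C8, C5, C9, C6 and make up the diene `[CH2:8]=[C:5](C)[C:9](=[CH2:6])C(F)F`, with C8 and C6 as its methylene ends.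

Now the fork. The bonds give no way to tell the two paths apart: same reactant, same two bonds broken, same products, one step each. They go by name, endo and exo, and in both the reacting atoms form a ring of six atoms at the transition state.

The forecaster reasoned that the two transition states would differ in where the oxygen outside the ring sat. The forecaster pictured that oxygen over the forming diene on the endo path. Its lone pairs should then interact favourably with the developing pi system. The methyl and difluoromethyl groups should affect both paths almost equally. The forecaster thought that the difluoromethyl group would slightly weaken that attraction and narrow the gap. The forecaster expected that the endo transition state would lie lower, and it guessed a definite size for the gap.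

Unless the sentence names something else, read every energy as electronic energy at ωB97M-V/def2-TZVP on geometries from B3LYP-D3(BJ)/def2-SVP in the gas phase and every barrier as measured from the reactant at its lowest located minimum.

The blind forecast that the endo path would have the lower barrier holds: the barrier in electronic energy above the reactant at its lowest located minimum at ωB97M-V/def2-TZVP//B3LYP-D3(BJ)/def2-SVP in the gas phase on the endo path, 22.3 kcal/mol, is lower than that on the exo path, 26.0 kcal/mol.

On the size of the gap, the blind forecast of 1.5 kcal/mol for the gap by which the endo path would lie below the other, both barriers taken in electronic energy above the reactant at its lowest located minimum at ωB97M-V/def2-TZVP//B3LYP-D3(BJ)/def2-SVP in the gas phase, came out 2.2 kcal/mol too small.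

The endo path is favoured over the exo path, of the paths computed, and the barrier in electronic energy above the reactant at its lowest located minimum at ωB97M-V/def2-TZVP//B3LYP-D3(BJ)/def2-SVP in the gas phase of the exo path lies 3.7 kcal/mol above that of the endo path.

Next, the transition states themselves. By bond order is meant the Wiberg bond order in the IAO basis, at B3LYP-D3(BJ)/def2-SVP. As for where the saddle points stand on the way from reactant to products, the transition state is central in both paths. For the two breaking bonds, C8-S2 and C6-O4, the two paths are about the same in the mean share of their change in bond order that the two breaking bonds have made, the share of its change in bond order that C8-S2 has made, the share of its change in bond order that C6-O4 has made and the synchronicity, all at the transition state.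

On the product side both paths reach the same diene and the same sulfur dioxide, and the reaction energy in electronic energy between the separate, relaxed molecules of the two sides at ωB97M-V/def2-TZVP//B3LYP-D3(BJ)/def2-SVP in the gas phase on the endo path, 9.1 kcal/mol, and that on the exo path, 9.1 kcal/mol, are about the same.

Last check for later: the barriers at the level that supplied the geometries, to set beside the ones above. The barrier in electronic energy above the reactant at its lowest located minimum at B3LYP-D3(BJ)/def2-SVP in the gas phase on the exo path, 20.9 kcal/mol, is higher than that on the endo path, 18.0 kcal/mol.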